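`Br[c:6]1[cH:5][cH:9]o[cH:3]1.CO/[CH:8]=[CH:7]/C#N`

Six atoms carry the whole change: C9, C5, C6 and C3 of the furan `Br[c:6]1[cH:5][cH:9]o[cH:3]1`, and C7 and C8 of the alkene `CO/[CH:8]=[CH:7]/C#N`. At the saddle point these reacting atoms form a ring of six, and its shape is endo. What can be read from the drawn structures alone? C9-C7 forms and C3-C8 forms, which ties the two molecules into the bicyclic product `CO[C@H:8]1[C@H:7](C#N)[C@@H:9]2[CH:5]=[C:6](Br)[C@H:3]1O2`. C9-C5 drops to a single bond, C6-C3 drops to a single bond, C7-C8 drops to a single bond, and C5-C6 rises to a double bond. The bromine stays on C6, the methoxy group on C8, the cyano group on C7, and the oxygen of the furan ends as the bridge between C3 and C9.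

The drawing says nothing about the height of the barrier, and a height means nothing until its conventions are fixed. Here the level is B3LYP-D3(BJ)/def2-SVP in the gas phase and the energies are given in electronic energy, unless something else is named; a barrier is counted from the separated molecules. The saddle point and the minima on both sides were optimised at this level; every other level named below is a single point on those geometries.

How far does the number depend on the level that is asked? Which of the other levels leave it where it was, and which move it? The sceptic takes them one by one, keeping the name of the method and changing the basis set, then changing the method.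

Within the same method, going from B3LYP-D3(BJ)/def2-SVP to B3LYP-D3(BJ)/6-31G(d)//B3LYP-D3(BJ)/def2-SVP, in electronic energy in the gas phase, moves the barrier, counted from the separated molecules, by 0.9 kcal/mol, which counts as about the same. With the next basis set, going from B3LYP-D3(BJ)/def2-SVP to B3LYP-D3(BJ)/def2-TZVP//B3LYP-D3(BJ)/def2-SVP, in electronic energy in the gas phase, raises the barrier, counted from the separated molecules, by 3.8 kcal/mol.

What of the second method? Here going from B3LYP-D3(BJ)/def2-SVP to M06-2X/6-31G(d)//B3LYP-D3(BJ)/def2-SVP, in electronic energy in the gas phase, moves the barrier, counted from the separated molecules, by 0.4 kcal/mol, which counts as about the same. Finally, going from B3LYP-D3(BJ)/def2-SVP to M06-2X/def2-TZVP//B3LYP-D3(BJ)/def2-SVP, in electronic energy in the gas phase, raises the barrier, counted from the separated molecules, by 4.1 kcal/mol.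

With the shifts known, what are the heights themselves, in the same order of levels? In the calculation, on the geometries optimised at B3LYP-D3(BJ)/def2-SVP, the saddle point's and those of the minima on both sides, the barrier in electronic energy above the separated molecules in the gas phase comes to 22.9 kcal/mol at B3LYP-D3(BJ)/def2-SVP, 22.0 kcal/mol at B3LYP-D3(BJ)/6-31G(d), 26.7 kcal/mol at B3LYP-D3(BJ)/def2-TZVP, 23.3 kcal/mol at M06-2X/6-31G(d) and 27.0 kcal/mol at M06-2X/def2-TZVP.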